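`[CH:8]#[N+:1][NH-:4].c1cc(C[C:7]#[CH:9])co1`

The ring in which the bonds change holds five atoms at the saddle point, C8, N1, N4, C9 and C7, and the step that builds it is `[CH:8]#[N+:1][NH-:4].c1cc(C[C:7]#[CH:9])co1>>c1cc(C[c:7]2[cH:8][n:1][nH:4][cH:9]2)co1`. One molecule on the left has C8 with one hydrogen and a triple bond to N1; N1 bears a formal positive charge, and N4, attached to N1, bears a formal negative charge and one hydrogen. In the other molecule, C7 and C9 are joined by a triple bond; C9 carries a hydrogen, and C7 carries a methylene group that links it to a furan ring. On the right, these atoms stand in one five-membered ring, with the furan ring and the methylene link unchanged in the drawing. Two bonds form, C8-C7 and N4-C9, and the new ring closes through them. The methylene link stays on C7, now the ring carbon between C8 and C9, and N4 keeps its hydrogen. The step drawn here, read from left to right, is a 1,3-dipolar cycloaddition of a nitrile imine to an alkyne.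

The saddle point and the minima on both sides were optimised at B3LYP-D3(BJ)/def2-SVP in gas phase, and every other level here is a single point on those structures. How high is the barrier at the level of the geometry, what do the other levels give for this saddle point, and how far does each number lie from that starting value? What follows is electronic energy at B3LYP-D3(BJ)/def2-SVP in the gas phase, with each barrier counted from the separated molecules, wherever nothing else is named. The step passes over a barrier of 6.6 kcal/mol at B3LYP-D3(BJ)/def2-SVP in the gas phase, in electronic energy, above the separated molecules. The first single point returns a barrier of 12.3 kcal/mol at B3LYP/def2-SVP//B3LYP-D3(BJ)/def2-SVP in the gas phase, in electronic energy, above the separated molecules. With a change of basis set, the step carries a barrier of 8.7 kcal/mol at B3LYP-D3(BJ)/def2-TZVP//B3LYP-D3(BJ)/def2-SVP in the gas phase, in electronic energy, above the separated molecules. A change of functional brings a barrier of 5.9 kcal/mol at PBE0-D3(BJ)/def2-SVP//B3LYP-D3(BJ)/def2-SVP in the gas phase, in electronic energy, above the separated molecules. Functional and basis set both differ in the last single point, which assigns a barrier of 9.7 kcal/mol at ωB97X-D/6-311+G(d,p)//B3LYP-D3(BJ)/def2-SVP in the gas phase, in electronic energy, above the separated molecules.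

Now the reaction energies. Formation of the new ring comes with a reaction energy of -109.9 kcal/mol at B3LYP-D3(BJ)/def2-SVP in the gas phase, in electronic energy, between the separate, relaxed molecules of the two sides. The first single point assigns the step a reaction energy of -104.6 kcal/mol at B3LYP/def2-SVP//B3LYP-D3(BJ)/def2-SVP in the gas phase, in electronic energy, between the separate, relaxed molecules of the two sides. The second assigns it a reaction energy of -101.8 kcal/mol at B3LYP-D3(BJ)/def2-TZVP//B3LYP-D3(BJ)/def2-SVP in the gas phase, in electronic energy, between the separate, relaxed molecules of the two sides. The third gives a reaction energy of -121.2 kcal/mol at PBE0-D3(BJ)/def2-SVP//B3LYP-D3(BJ)/def2-SVP in the gas phase, in electronic energy, between the separate, relaxed molecules of the two sides. The fourth gives a reaction energy of -112.1 kcal/mol at ωB97X-D/6-311+G(d,p)//B3LYP-D3(BJ)/def2-SVP in the gas phase, in electronic energy, between the separate, relaxed molecules of the two sides.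

How large is each shift of the barrier against the level of the geometry? From B3LYP-D3(BJ)/def2-SVP to B3LYP/def2-SVP//B3LYP-D3(BJ)/def2-SVP the barrier, counted from the separated molecules, rises by 5.7 kcal/mol; both barriers are in electronic energy in the gas phase. Next, from B3LYP-D3(BJ)/def2-SVP to B3LYP-D3(BJ)/def2-TZVP//B3LYP-D3(BJ)/def2-SVP the barrier, counted from the separated molecules, rises by 2.1 kcal/mol; both barriers are in electronic energy in the gas phase. For the third single point, from B3LYP-D3(BJ)/def2-SVP to PBE0-D3(BJ)/def2-SVP//B3LYP-D3(BJ)/def2-SVP the barrier, counted from the separated molecules, moves by 0.7 kcal/mol: the two values count as about the same; both barriers are in electronic energy in the gas phase. Finally, from B3LYP-D3(BJ)/def2-SVP to ωB97X-D/6-311+G(d,p)//B3LYP-D3(BJ)/def2-SVP the barrier, counted from the separated molecules, rises by 3.1 kcal/mol; both barriers are in electronic energy in the gas phase.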